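How far along its path does the saddle point of this step lie, and does the step go with its class?

Let us begin at the reactant end of the path, before any bond has started to change, with the reaction as drawn: `[CH:2]#[N+:4][CH2-:8].COC[CH:6]=[CH2:7]>>COC[C@@H:6]1[CH2:8][N:4]=[CH:2][CH2:7]1`. As drawn, from left to right, this step is a 1,3-dipolar cycloaddition of a nitrile ylide to an alkene.

At this end there are two separate molecules. The nitrile ylide is a chain of three heavy atoms: C2, N4 and C8. C2 carries one hydrogen and is joined to N4 by a triple bond. N4 carries the positive formal charge and is joined to C8 by a single bond. C8 is a methylene end with two hydrogens and the negative formal charge. Neither end of the ylide bears any other group.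

The alkene has its double bond between C6 and C7. C7 is a methylene end that carries nothing but two hydrogens. C6 carries one hydrogen and a side chain: a methylene group, then an ether oxygen, then a methyl group. One carbon thus separates that oxygen from C6.

Now read the labels across the arrow. Two new bonds form. C2-C7 forms, joining the triply bonded end of the ylide to the unsubstituted end of the alkene. C8-C6 forms, joining the methylene end of the ylide to the substituted end of the alkene. C7-C6 drops to a single bond. No bond breaks as drawn, and no hydrogen moves.

N4 stays joined to both C2 and C8, and in the product it bears no formal charge, with a double bond to C2. The product is a neutral five-membered ring, and going round it we meet C6, C8, N4, C2 and C7. C2 keeps its one hydrogen, while C7 and C8 are now ring methylene groups. C6 holds the side chain, the one substituent on the ring, and it is a stereocentre drawn with a single configuration.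

A bond's progress is the share made of its change in Wiberg bond order from end to end of the path; the energies, electronic, in the gas phase, at B3LYP-D3(BJ)/def2-SVP, count from the complex of the two partners. 8.2 kcal/mol is the barrier, -67.0 kcal/mol the reaction energy. The saddle point has C2-C7 at 2.39 Å (bond order 0.27) and C8-C6 at 2.49 Å (bond order 0.24). 25%: so far, on the mean, the two forming bonds have come at the saddle point; over 166 steps of the class, computed alike, the median is 23%, and the middle eight tenths run from 17% to 27%: this step lies inside that span. Of these steps the half with a reaction energy of -61.9 kcal/mol or under has its saddle points at a median of 22%, the other half at 24%: in this class the bonds have come less far at the saddle points of the more downhill steps; this step is of the more downhill half. Its class beside two others computed alike, in the order of their median reaction energies; each gives that median and the median of how far the bonds have come at the saddle points: this step's class, 166 steps: -61.9 kcal/mol, 23%; a [3,3]-sigmatropic rearrangement of an allylic cyanate or thiocyanate to an isocyanate or isothiocyanate, 162 steps: -29.8 kcal/mol, 38%; a loss of carbon dioxide from a 1,3,4-oxathiazol-2-one to a nitrile sulfide, 44 steps: +8.6 kcal/mol, 62%. In this step's class the bonds have come within 6 points of the class's median in eight of ten or more of the steps: so much to allow for on a next step of the class; less far the more downhill that next step is. For steps of this kind the more reliable ωB97M-V/def2-TZVP puts the reaction energy about 8 kcal/mol lower than B3LYP-D3(BJ)/def2-SVP does, which would make it about -75 kcal/mol for this step. At ωB97M-V/def2-TZVP the median reaction energy for this step's class would be about -70 kcal/mol in place of -61.9 kcal/mol. At ωB97M-V/def2-TZVP the median reaction energy for the loss of carbon dioxide from a 1,3,4-oxathiazol-2-one to a nitrile sulfide would be about +18 kcal/mol in place of +8.6 kcal/mol.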